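The forecaster could see the drawn structures, the bonds that change, the level and the medium; no length, bond order or energy of the calculation was before it. The reactant is `C=[C:3]([CH3:1])[CH:5](N)[O:9]C`. In it the methyl carbon C1 is bonded to C3, and C3 is bonded to C5, which bears an amino group and the methoxy oxygen O9. The products are `C=[C:3]=[CH:5]N` and `C[O:9][CH3:1]`. Between the two drawings C1-O9 forms, C1-C3 breaks and C5-O9 breaks, while C5-C3 rises to a double bond. The four reacting atoms C1, C3, C5 and O9 make up a ring of four at the saddle point.

From these drawings the forecaster reasoned that a methyl shift from carbon to oxygen through a four-membered ring should be intrinsically unfavourable. It reasoned that the migrating methyl would find poor orbital overlap between its two partners, and that a vinylic carbon would be a poor leaving group. The amino group on C5 was expected to stabilise positive charge on that carbon as the carbon-oxygen bond stretches, so the forecaster thought that this bond should be stretched markedly at the saddle point. The forecaster judged that the help from the substituents would be only partial. It thought that the allene product would probably lie above the reactant in energy, so the transition state should be late, with both breaking bonds expected to be long. On the methyl group, the forecaster pictured a transfer that would be largely made at the saddle point.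

Now to the geometry of the saddle point. There the calculation gives C1-O9 at 1.97 Å and C1-C3 at 2.17 Å and C5-O9 at 2.11 Å at the transition state. How far each bond has changed takes a definition: charges are IAO charges and bond orders are Wiberg bond orders in the IAO basis, at B3LYP-D3(BJ)/def2-SVP on the data set's geometries. With that definition the calculation gives C1-O9 with a bond order of 0.48 at the transition state, C1-C3 with a bond order of 0.44 and C5-O9 with a bond order of 0.28. The bond inside the carbon skeleton appears as C5-C3 with a bond order of 1.33. On the two breaking bonds: the bond order of C5-O9 at the transition state, 0.28, is smaller than that of C1-C3, 0.44. As shares of the change between reactant and product, C1-O9 has made 48% of its change in bond order at the transition state, C1-C3 has made 57% of its change in bond order, and C5-O9 has made 69% of its change in bond order. Over the whole set, on average the three forming and breaking bonds stand at 58% of their change in bond order. The charges of the four ring atoms give C5 with a charge of 0.10 e and O9 with a charge of -0.50 e. The other two atoms appear as C1 with a charge of -0.25 e and C3 with a charge of -0.10 e.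

The question of height comes next, and it needs a convention: what follows is electronic energy at B3LYP-D3/TZVP in the gas phase wherever nothing else is named, with each barrier counted from the reactant as the data set optimised it on its own. The RGD1 data set gives the energies, at B3LYP-D3/TZVP; ours, on the set's geometries, are the bond orders and charges, at B3LYP-D3(BJ)/def2-SVP; the set assigned the saddle point to this reaction with a trained classifier, and it reports no path followed from it at a DFT level. For the forward direction the calculation gives a barrier in electronic energy at B3LYP-D3/TZVP in the gas phase (above the reactant as the data set optimised it on its own) that comes to 110.1 kcal/mol. For the balance of the two sides it gives a reaction energy in electronic energy at B3LYP-D3/TZVP in the gas phase (between the molecules of the two sides, each as the data set optimised it on its own) that comes to 38.3 kcal/mol. The back reaction, from the allene and the ether, has a reverse barrier of 71.7 kcal/mol in electronic energy at B3LYP-D3/TZVP in the gas phase (above the separate products, each as the data set optimised it on its own).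

The verdicts can now be taken item by item. On the bond between the methyl carbon and the skeleton: the blind forecast of 2.15 Å for C1-C3 at the transition state is 0.02 Å shorter than the calculated value and counts as a hit. On the carbon-oxygen bond at C5: the forecast of 2.05 Å for C5-O9 is 0.06 Å shorter than the calculated value and counts as a hit. On the position of the saddle point between the two sides: the blind forecast that the transition state would be late does not hold: this is a central transition state. On the height: the blind forecast of 62.0 kcal/mol for the barrier in electronic energy at B3LYP-D3/TZVP in the gas phase (above the reactant as the data set optimised it on its own) lies 48.1 kcal/mol under the calculated value.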